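The forecaster thought of the two ends of the dipole on seeing this step: `CC(=O)[N-:5][N+:2](C)=[CH2:3].C[C:6]#[C:8]C(F)F>>CC(=O)[N:5]1[N:2](C)[CH2:3][C:8](C(F)F)=[C:6]1C`. The step drawn here, read from left to right, is a 1,3-dipolar cycloaddition of an azomethine imine to an alkyne. Partner A is `[CH2:3]=[N+:2](C)[N-:5]C(C)=O`, which bears N2, C3 and N5, and partner B is `C[C:6]#[C:8]C(F)F`, which bears C6 and C8.

In partner A, C3 is the methylene end and is joined to N2 by a double bond. N2 carries a formal positive charge and a methyl group. N5 carries a formal negative charge and an acetyl group. In partner B a triple bond joins C6, which bears a methyl group, to C8, which bears a difluoromethyl group. The product is drawn with a five-membered ring. C3-C8 and N5-C6 are the new bonds, C3-N2 drops to a single bond, and C8-C6 is drawn as a double bond in the product.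

The forecaster reasoned that the acetyl group on N5 would draw the negative charge into the carbonyl. It reasoned that this would lower the filled orbital of the dipole and leave the dipole less reactive. The alkyne was thought to be weakly activated. The forecaster argued that substituents on both alkyne carbons would hinder the approach. The forecaster concluded that the damped dipole and the weakly activated alkyne would push the barrier up.

For the two new bonds, the forecaster thought that the difluoromethyl group should make C8 the more electrophilic alkyne carbon, which is probably mistaken, as such a group usually makes the far carbon, here C6, the more electrophilic. The forecaster mistook C3 for the nucleophilic end of the dipole, with the largest coefficient in the filled orbital; in an azomethine imine that end is the terminal nitrogen, N5. On the forecaster's premises, the C3-C8 contact should be the shorter of the two at the transition state, and the N5-C6 contact should be the looser one.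

The forecaster argued that the alkyne would have to bend away from linearity and that both bonds would still be long at the saddle point. It reasoned that ring closure and the loss of the triple bond should make the step appreciably exothermic. It concluded that the transition state should sit central on the path.

The shape of the path is the place to start. Along the path the bonds change in one stage. The optimised saddle point has a C3-C8 distance of 2.21 Å at the transition state. The forecast of 2.20 Å for C3-C8 turned out 0.01 Å too short, which counts as a hit. For the nitrogen end of the dipole, the same structure shows an N5-C6 distance of 2.40 Å. The forecast of 2.45 Å for N5-C6 turned out 0.05 Å too long, which counts as a hit. The product carries a C3-C8 distance of 1.51 Å at the product end of the path and an N5-C6 distance of 1.42 Å.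

The next question is the height of the climb. Here the level is ωB97M-V/def2-TZVP//B3LYP-D3(BJ)/def2-SVP in the gas phase, energies are told in electronic energy and a barrier is measured from the complex of the two partners, save where something else is named. A continuum treatment of the surroundings can be tried on the saddle point and the complex: the barrier, counted from the complex of the two partners, moves by 0.1 kcal/mol on the way from the gas phase into the SMD (solvation model based on density) continuum model of toluene, at B3LYP-D3(BJ)/def2-SVP, in electronic energy: the two values count as about the same. A second medium was tried as well, and the barrier, counted from the complex of the two partners, moves by 0.2 kcal/mol on the way from the gas phase into the SMD (solvation model based on density) continuum model of acetonitrile, at B3LYP-D3(BJ)/def2-SVP, in electronic energy: the two values count as about the same. On the height itself, with the saddle point and the minima on both sides kept as optimised at B3LYP-D3(BJ)/def2-SVP, the barrier in electronic energy above the complex of the two partners in the gas phase comes to 12.4 kcal/mol at B3LYP-D3(BJ)/def2-SVP, 10.7 kcal/mol at PBE0-D3(BJ)/def2-SVP, 14.4 kcal/mol at ωB97X-D/def2-SVP, 15.7 kcal/mol at ωB97X-D/def2-TZVP and 14.7 kcal/mol at ωB97M-V/def2-TZVP. The blind forecast of 22.0 kcal/mol for the barrier in electronic energy above the complex of the two partners at ωB97M-V/def2-TZVP//B3LYP-D3(BJ)/def2-SVP in the gas phase turned out 7.3 kcal/mol too high. The energy of the whole step comes to a reaction energy of -55.9 kcal/mol between the minima at the two ends of the path, in electronic energy at ωB97M-V/def2-TZVP//B3LYP-D3(BJ)/def2-SVP in the gas phase.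

Orbital energies offer another view of the two structures. The calculation sets the HOMO of partner A at -6.0 eV at B3LYP-D3(BJ)/def2-SVP beside the LUMO of partner A at -1.7 eV at B3LYP-D3(BJ)/def2-SVP. The other molecule has the HOMO of partner B at -7.8 eV at B3LYP-D3(BJ)/def2-SVP and the LUMO of partner B at 0.2 eV at B3LYP-D3(BJ)/def2-SVP. The gap from the HOMO of partner A to the LUMO of partner B at B3LYP-D3(BJ)/def2-SVP, 6.3 eV, and the gap from the HOMO of partner B to the LUMO of partner A at B3LYP-D3(BJ)/def2-SVP, 6.1 eV, are about the same.

What remains is the electronic state of the saddle point. The bond orders are of Wiberg's kind, in the IAO basis and the charges are IAO charges, at B3LYP-D3(BJ)/def2-SVP. Between the two molecules, partner A has given up 0.04 e of charge at the transition state, and partner B has taken up 0.04 e of charge at the transition state. The bonds being made show C3-C8 with a bond order of 0.29 at the transition state and N5-C6 with a bond order of 0.22. The bonds present from the start show C3-N2 with a bond order of 1.45 and C8-C6 with a bond order of 2.46. Measured along the whole path, C3-C8 has made 29% of its change in bond order, and N5-C6 has made 20% of its change in bond order. On average the two forming bonds stand at 25% of their change in bond order, and the structure has a synchronicity of 0.82 at the transition state. As for the place of the saddle point on the path, the blind forecast that the transition state would be central does not hold: the transition state is early.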